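`COC(=O)[C:6](C)=[N+:8]=[N-:3].CO[C:2]#[C:9]C`

What does exchanging the methoxy group on C2 of an alkyne for a trifluoromethyl group do to its ring closure with a diazo ester, at the barrier and at the transition state?

Both members share the diazo ester `COC(=O)[C:6](C)=[N+:8]=[N-:3]`, whose C6 carries a methyl group and an ester group, while N8 and N3 complete the diazo unit. The methoxy member takes the alkyne `C[C:9]#[C:2]OC`, with the methoxy group on C2 and a methyl group on C9; the trifluoromethyl member takes `C[C:9]#[C:2]C(F)(F)F`, with the trifluoromethyl group on C2 and again a methyl group on C9. The step as drawn for the methoxy member is `COC(=O)[C:6](C)=[N+:8]=[N-:3].CO[C:2]#[C:9]C>>COC(=O)[C@:6]1(C)[N:8]=[N:3][C:9](C)=[C:2]1OC`. C6-C2 forms and N3-C9 forms, so a ring of five atoms closes, and in that ring C6-N8 drops to a single bond and C2-C9 drops from a triple to a double bond. The one change sits directly on C2, an atom that gains a bond.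

From these structures the forecaster reasoned that the ester on C6 would leave the diazo compound reacting best through its occupied orbital with a partner whose empty orbital lies low. It expected the trifluoromethyl group to lower the empty orbital of the triple bond and to leave C9 poor in electrons, which it thought should suit bonding to N3; here it mistook N3 for the nucleophilic end, which in a diazo compound is the carbon, C6. The methoxy group was expected to push electron density onto C9 and, on the same mistaken premise, to pair the two ends less well. The forecaster concluded that the trifluoromethyl member would have the lower barrier; it also guessed a size for the gap.

What follows is electronic energy at ωB97M-V/def2-TZVP on geometries from B3LYP-D3(BJ)/def2-SVP in the gas phase, with each barrier counted from the separated molecules, wherever nothing else is named. Concerning which member has which barrier, the blind forecast that the trifluoromethyl member would have the lower barrier holds: the barrier in electronic energy above the separated molecules at ωB97M-V/def2-TZVP//B3LYP-D3(BJ)/def2-SVP in the gas phase for the trifluoromethyl member, 15.2 kcal/mol, is lower than that for the methoxy member, 17.5 kcal/mol. The blind forecast of 4.0 kcal/mol for the gap by which the trifluoromethyl member would lie below the other, both barriers taken in electronic energy above the separated molecules at ωB97M-V/def2-TZVP//B3LYP-D3(BJ)/def2-SVP in the gas phase, came out 1.7 kcal/mol too large, which counts as a hit. From member to member, the barrier in electronic energy above the separated molecules at ωB97M-V/def2-TZVP//B3LYP-D3(BJ)/def2-SVP in the gas phase of the methoxy member lies 2.3 kcal/mol above that of the trifluoromethyl member. On the geometries' own level, the barrier in electronic energy above the separated molecules at B3LYP-D3(BJ)/def2-SVP in the gas phase for the methoxy member, 14.1 kcal/mol, is higher than that for the trifluoromethyl member, 10.5 kcal/mol. At the product end of the step, the reaction energy in electronic energy between the separate, relaxed molecules of the two sides at ωB97M-V/def2-TZVP//B3LYP-D3(BJ)/def2-SVP in the gas phase for the trifluoromethyl member, -52.4 kcal/mol, is higher than that for the methoxy member, -57.2 kcal/mol.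

Now the two transition states. By bond order is meant the Wiberg bond order in the IAO basis, by charge the IAO charge, at B3LYP-D3(BJ)/def2-SVP. In each member the reacting atoms form a ring of five atoms, with the carbonyl group on C6 s-trans. The transition state is early in both members. The varied group stands on C2. The bonds to ask about are C6-C2 and N3-C9. The two members are about the same in the share of its change in bond order that C6-C2 has made, the share of its change in bond order that N3-C9 has made, the charge on C6 and the charge on N3, all at the transition state.

The two alkyne carbons remain. At C2, the charge on C2 at the transition state of the trifluoromethyl member, -0.17 e, is more negative than that at the transition state of the methoxy member, 0.09 e. At C9, the charge on C9 at the transition state of the trifluoromethyl member, 0.01 e, is more positive than that at the transition state of the methoxy member, -0.15 e.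

Does the charge on C9 at the transition state go along with the barrier in this pair?

In this pair the lower barrier in electronic energy above the separated molecules at ωB97M-V/def2-TZVP//B3LYP-D3(BJ)/def2-SVP in the gas phase goes with the more positive charge on C9 at the transition state.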